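Look first at what hangs on the reacting atoms. The drawing to work from is `C=CC[N+:9](=[CH2:3])[O-:4].C[C:7](C1CC1)=[CH2:5]>>C=CC[N:9]1[CH2:3][CH2:5][C@:7](C)(C2CC2)[O:4]1`. In `C=CC[N+:9](=[CH2:3])[O-:4]` the nitrogen N9 carries a formal plus charge and an allyl group, and it is bonded to two reacting atoms: the oxygen O4, with a formal minus charge, and the carbon C3, a plain methylene end joined to N9 by a double bond. In `C[C:7](C1CC1)=[CH2:5]` the double bond runs from C5, another plain methylene end, to C7. C7 is the loaded carbon: it carries a methyl group and a cyclopropyl ring. So one alkene carbon has only hydrogens on it, and the other has no hydrogen at all. The allyl group on N9 has a double bond of its own, and in the drawn product `C=CC[N:9]1[CH2:3][CH2:5][C@:7](C)(C2CC2)[O:4]1` that double bond is still there.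

The step drawn here, read from left to right, is a 1,3-dipolar cycloaddition of a nitrone to an alkene.

Two bonds form, C3-C5 and O4-C7. C3-N9 drops to a single bond, and C5-C7 drops to a single bond. The drawn product therefore holds a five-membered ring of N9, C3, C5, C7 and O4, with N9 and O4 still joined. C7 now carries O4, the methyl group and the cyclopropyl ring, and the allyl group stays on N9.

What the drawing leaves open is the energy along the way, and that needs numbers. Unless something else is named, an energy here is an electronic energy at B3LYP-D3(BJ)/def2-SVP in the gas phase and a barrier is counted from the complex of the two partners. The charges are IAO charges and the bond orders are of Wiberg's kind, in the IAO basis.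

Begin with the gaps from C3 to C5 and from O4 to C7. The point at 2% of the stretch of the path in which the bonds change has an electronic energy at B3LYP-D3(BJ)/def2-SVP in the gas phase of 7.1 kcal/mol above the complex of the two partners, with 2.75 Å for C3-C5 (bond order 0.05), 2.63 Å for O4-C7 (0.05).

Where does the transition state lie? The transition state is reached at 45% of the stretch of the path in which the bonds change. What do the pairs C3, C5 and O4, C7 look like at that spot? The point at 45% of the stretch of the path in which the bonds change has an electronic energy at B3LYP-D3(BJ)/def2-SVP in the gas phase of 15.9 kcal/mol above the complex of the two partners, with 2.15 Å for C3-C5 (bond order 0.41), 2.24 Å for O4-C7 (0.27).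

For the climb, the calculation has a barrier that comes to 15.9 kcal/mol in electronic energy above the complex of the two partners at B3LYP-D3(BJ)/def2-SVP in the gas phase. Beside it stands a barrier that comes to 18.8 kcal/mol in electronic energy above the complex of the two partners at ωB97M-V/def2-TZVP//B3LYP-D3(BJ)/def2-SVP in the gas phase.

How far have the two forming bonds come at the transition state? The two forming bonds have made 36% of their change in bond order at the transition state, on average: by that measure (under 40% early, over 60% late) it is early; where it lies on the way, in per cent of the stretch, is another measure. The path runs in one stage.

Now look again at C3 with C5 and at O4 with C7. The point at 99% of the stretch of the path in which the bonds change has an electronic energy at B3LYP-D3(BJ)/def2-SVP in the gas phase of 16.1 kcal/mol below the complex of the two partners, with 1.56 Å for C3-C5 (bond order 0.97), 1.61 Å for O4-C7 (0.81). From the point at 99% of that stretch the energy has 6.0 kcal/mol yet to fall to the minimum at the product end of the path. The step has a -22.1 kcal/mol reaction energy in electronic energy between the minima at the two ends of the path at B3LYP-D3(BJ)/def2-SVP in the gas phase.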